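`CN(C)C(=O)[C@:10]12[CH:7]=[CH:9][C@H:11]([CH:1]=[CH:8]1)[CH2:4][CH2:6]2`

C10-C6 and C11-C4 are the two bonds that have to break in `CN(C)C(=O)[C@:10]12[CH:7]=[CH:9][C@H:11]([CH:1]=[CH:8]1)[CH2:4][CH2:6]2>>CN(C)C(=O)[c:10]1[cH:7][cH:9][cH:11][cH:1][cH:8]1.[CH2:4]=[CH2:6]`. No bond between atoms that start unbonded appears anywhere in this drawing. Reading the reactant `CN(C)C(=O)[C@:10]12[CH:7]=[CH:9][C@H:11]([CH:1]=[CH:8]1)[CH2:4][CH2:6]2` from its bridgeheads, C10 carries the dimethylamide group and C11 a hydrogen. Three two-carbon bridges link these atoms: C6 with C4, C7 with C9, and C8 with C1. The saturated bridge is the one that leaves, and C4-C6 rises to a double bond in the departing `C=C`. The six carbons C10, C7, C9, C11, C1 and C8 remain as the six-membered ring of `CN(C)C(=O)c1ccccc1`. As drawn, from left to right, this step is a retro-Diels-Alder loss of an alkene from a bicyclooctadiene to an arene.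

What has to be known about this step? How high does the saddle point stand over the reactant? How far does that figure differ from one level to another? And does the whole step release energy or cost it? Before any figure is trusted, a careful reader asks where the structures came from. The saddle point and the minima on both sides were optimised at B3LYP-D3(BJ)/def2-SVP, and every other level is a single point on those geometries. Unless something else is named, an energy here is an electronic energy at B3LYP-D3(BJ)/def2-SVP in the gas phase, and a barrier is counted from the reactant at its lowest located minimum.

The shifts deserve attention ahead of the barriers. Begin with the two levels that exchange only the basis set. For the one, in electronic energy in the gas phase, the change from B3LYP-D3(BJ)/def2-SVP to B3LYP-D3(BJ)/6-31G(d)//B3LYP-D3(BJ)/def2-SVP moves the barrier, counted from the reactant at its lowest located minimum, by 0.2 kcal/mol, which counts as about the same. For the other, in electronic energy in the gas phase, the change from B3LYP-D3(BJ)/def2-SVP to B3LYP-D3(BJ)/def2-TZVP//B3LYP-D3(BJ)/def2-SVP lowers the barrier, counted from the reactant at its lowest located minimum, by 2.6 kcal/mol. Next come the two levels that exchange the density functional: one keeps the basis set of the geometry, and one exchanges that as well. With the basis set kept, in electronic energy in the gas phase, the change from B3LYP-D3(BJ)/def2-SVP to PBE0-D3(BJ)/def2-SVP//B3LYP-D3(BJ)/def2-SVP raises the barrier, counted from the reactant at its lowest located minimum, by 6.2 kcal/mol. With both exchanged, in electronic energy in the gas phase, the change from B3LYP-D3(BJ)/def2-SVP to PBE0-D3(BJ)/def2-TZVP//B3LYP-D3(BJ)/def2-SVP raises the barrier, counted from the reactant at its lowest located minimum, by 4.2 kcal/mol.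

A shift is still a difference, and the height itself remains to be asked for. How high is the barrier at each level? On the geometries optimised at B3LYP-D3(BJ)/def2-SVP, the saddle point's and those of the minima on both sides, the barrier in electronic energy above the reactant at its lowest located minimum in the gas phase comes to 29.0 kcal/mol at B3LYP-D3(BJ)/def2-SVP, 28.8 kcal/mol at B3LYP-D3(BJ)/6-31G(d), 26.4 kcal/mol at B3LYP-D3(BJ)/def2-TZVP, 35.2 kcal/mol at PBE0-D3(BJ)/def2-SVP and 33.2 kcal/mol at PBE0-D3(BJ)/def2-TZVP.

That leaves the balance between the two sides, and a sceptic wants its sign at every level. What does the reactant give up or demand in becoming the two products? For the whole step the calculation arrives at a -3.5 kcal/mol reaction energy in electronic energy between the separate, relaxed molecules of the two sides at B3LYP-D3(BJ)/def2-SVP in the gas phase. The next level in the same order yields a -4.1 kcal/mol reaction energy in electronic energy between the separate, relaxed molecules of the two sides at B3LYP-D3(BJ)/6-31G(d)//B3LYP-D3(BJ)/def2-SVP in the gas phase, and the one behind it yields a -10.3 kcal/mol reaction energy in electronic energy between the separate, relaxed molecules of the two sides at B3LYP-D3(BJ)/def2-TZVP//B3LYP-D3(BJ)/def2-SVP in the gas phase. Of the two remaining levels, one yields a 6.8 kcal/mol reaction energy in electronic energy between the separate, relaxed molecules of the two sides at PBE0-D3(BJ)/def2-SVP//B3LYP-D3(BJ)/def2-SVP in the gas phase, and the other yields a 1.7 kcal/mol reaction energy in electronic energy between the separate, relaxed molecules of the two sides at PBE0-D3(BJ)/def2-TZVP//B3LYP-D3(BJ)/def2-SVP in the gas phase.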